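`[CH:3]#[N+:5][NH-:6].COC[C:8](COC)=[O:1]`

C3-O1 and N6-C8 are the bonds to be made, and no bond has to be broken outright, in the reaction as drawn: `[CH:3]#[N+:5][NH-:6].COC[C:8](COC)=[O:1]>>COC[C:8]1(COC)[NH:6][N:5]=[CH:3][O:1]1`. As drawn, from left to right, this step is a 1,3-dipolar cycloaddition of a nitrile imine to a carbonyl group.

What does the nitrile imine bring? `[CH:3]#[N+:5][NH-:6]` is a chain of three heavy atoms, C3, N5 and N6. C3 bears one hydrogen and is joined to N5 by a triple bond. N5 carries the formal positive charge. N6 bears one hydrogen and carries the formal negative charge. Neither end of the chain bears any other group.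

What does the carbonyl partner bring? `COC[C:8](COC)=[O:1]` has C8 joined to O1 by a double bond. C8 also bears two identical methoxymethyl groups. Each consists of a methylene attached to C8, then an ether oxygen, then a methyl group. O1 bears nothing beyond its double bond. No atom of the methoxymethyl groups takes part in a bond that changes.

Which end of the chain meets which end of the carbonyl group? The carbon end, C3, bonds to the oxygen O1. The nitrogen end, N6, bonds to the carbon C8.

What becomes of the multiple bonds? The triple bond C3-N5 drops to a double bond, and O1-C8 drops to a single bond.

What is new in the product? `COC[C:8]1(COC)[NH:6][N:5]=[CH:3][O:1]1` holds a five-membered ring of O1, C3, N5, N6 and C8, and no atom in it carries a formal charge. C8 now bears O1, N6 and both methoxymethyl groups, and C3 bears its hydrogen, O1 and the double bond to N5.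

Barriers from the separated molecules, in electronic energy, in the gas phase, on geometries optimised at B3LYP-D3(BJ)/def2-SVP. This step's barrier reads 2.1 kcal/mol at B3LYP-D3(BJ)/def2-SVP and 6.0 kcal/mol at B3LYP-D3(BJ)/def2-TZVP, a move by +3.9 kcal/mol. That move has a median of +2.9 kcal/mol in its class (39 steps computed alike) and runs from +2.4 kcal/mol to +4.7 kcal/mol in eight of ten: this step lies inside that span. The barrier at B3LYP-D3(BJ)/def2-SVP with the class's median added came within 1.8 kcal/mol of the barrier at B3LYP-D3(BJ)/def2-TZVP in eight of ten or more of these steps: allow for as much on a next step of the class. For this step too the sum came within the allowance: 5.0 kcal/mol, 1.0 kcal/mol from its barrier at B3LYP-D3(BJ)/def2-TZVP; without the median added the miss is 3.9 kcal/mol; this step is one of the 39 steps counted.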